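The ring of atoms in which the bonds change has six members at the saddle point, and the reaction as drawn carries their labels: `C1COC([C@H:2]([CH:7]=[CH2:9])[O:5][C:3]#[N:6])O1>>C1COC(/[CH:2]=[CH:7]/[CH2:9][N:6]=[C:3]=[O:5])O1`. The step drawn here, read from left to right, is a [3,3]-sigmatropic rearrangement of an allylic cyanate or thiocyanate to an isocyanate or isothiocyanate. The six reacting atoms run O5, C3, N6, C9, C7, C2, and the circuit closes from C2 back to O5.

The reactant, `[CH2:9]=[CH:7][C@H:2]([O:5][C:3]#[N:6])C1OCCO1`, is an allylic cyanate. Its carbon C2 is a stereocentre, drawn with one defined configuration, and it bears a hydrogen, the cyanate oxygen O5, the vinyl group made up of C7 and C9, and a dioxolane ring. That ring is five-membered, with two oxygen atoms and three carbons, and it is attached to C2 through the carbon that stands between its two oxygen atoms. O5 is joined to C3, and C3 is triply bonded to N6, a terminal nitrogen. C7 bears one hydrogen, and C9 is a methylene end with two hydrogens.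

One bond forms and one breaks. N6-C9 forms, joining the nitrogen of the cyano group to the methylene end of the vinyl group. O5-C2 breaks, detaching the oxygen from the carbon that bears the dioxolane ring. Four bonds change their order as drawn: C3-O5 rises to a double bond, N6-C3 drops to a double bond, C2-C7 rises to a double bond, and C7-C9 drops to a single bond.

New in the product, `[O:5]=[C:3]=[N:6][CH2:9]/[CH:7]=[CH:2]/C1OCCO1`, are an isocyanate group on the methylene carbon C9 and an alkene drawn E, whose carbon C2 now bears the dioxolane ring and a hydrogen and is no longer a stereocentre.

Counted from the reactant at its lowest located minimum; in this class one molecule passes through the saddle point; all at B3LYP-D3(BJ)/def2-SVP in the gas phase, the geometries and harmonic frequencies too. Added here is the change in zero-point energy, the energy that a molecule's vibrations keep even at absolute zero. The barrier goes from 13.9 kcal/mol in electronic energy to 12.9 kcal/mol with zero-point energy: by -1.0 kcal/mol. Over 168 counted reactions of the class: a median of -0.9 kcal/mol, -1.4 kcal/mol to -0.6 kcal/mol for four in five. A margin of 0.5 kcal/mol around the electronic barrier less 0.9 kcal/mol took in at least four in five of these reactions: keep it for a further reaction. What the median correction gives here, 13.0 kcal/mol, misses the computed 12.9 kcal/mol by 0.1 kcal/mol: inside the margin.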